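`CC(C)[C:7]#[N+:4][O-:1].COC[C:8]#[CH:2]>>COC[c:8]1[c:7](C(C)C)[n:4][o:1][cH:2]1`

`C1CC1[C:7]#[N+:4][O-:1].COC[C:8]#[CH:2]>>COC[c:8]1[c:7](C2CC2)[n:4][o:1][cH:2]1`

The two reactions drawn here belong to one class: read from left to right, each is a 1,3-dipolar cycloaddition of a nitrile oxide to an alkyne.

The isopropyl member and the cyclopropyl member share one alkyne, a terminal alkyne with the triple bond C8-C2: C2 carries a hydrogen, and C8 carries a methoxymethyl group. They also share the reacting chain of the nitrile oxide, O1, N4 and C7, in which O1 bears the formal negative charge and N4 the formal positive charge, with N4 joined to O1 by a single bond and to C7 by a triple bond. In each reaction two bonds form, C7-C8 and O1-C2, and these join the ends of the chain to the ends of the alkyne. No bond breaks as drawn. C7-N4 and C8-C2 remain in place as bonds of the new ring. The one group that differs sits on C7, an atom that gains a bond: the isopropyl member carries an isopropyl group there, the cyclopropyl member a cyclopropyl group, a three-membered ring attached through one of its carbons. The products are isoxazoles, five-membered rings running O1, N4, C7, C8, C2 and closing back to O1. In each, C7 keeps the varied group, C8 the methoxymethyl group and C2 its hydrogen.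

Two barriers that lie 1.0 kcal/mol or less apart count as too close to call; the barriers are given in electronic energy, all of them at B3LYP-D3(BJ)/def2-SVP; no structure is optimised anew in the solvent model: the geometries are the gas-phase ones; the zero of both barriers is the separated molecules.

In the gas phase the barrier is 7.9 kcal/mol for the isopropyl member and 9.5 kcal/mol for the cyclopropyl member: the isopropyl member has the lower barrier, by 1.6 kcal/mol.

For the isopropyl member the barrier in a conductor-like polarizable continuum model of toluene is 9.7 kcal/mol, for the cyclopropyl member it is 10.5 kcal/mol; at 0.8 kcal/mol apart the two are too close to call.

The barriers move by +1.8 kcal/mol for the isopropyl member and by +1.0 kcal/mol for the cyclopropyl member between the gas phase and the conductor-like model of toluene; taken as the cyclopropyl member's barrier less the isopropyl member's, the gap is +1.6 kcal/mol in the gas phase and +0.8 kcal/mol in the conductor-like model of toluene, a move of 0.8 kcal/mol.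

Taking the counted pairs of the class together, 101 pairs of 82 reactions, the sizes of the moves have these medians: 1.1 kcal/mol for a barrier, 0.2 kcal/mol for a gap; for eight of ten gaps the move is 0.4 kcal/mol or less; among the 51 pairs with a called gap in the gas phase the order is the same in the conductor-like model of toluene for 46, the other way round for none and too close to call for 5; the count takes in this pair too.

If a further pair of this class is in question, the gap in the conductor-like model of toluene is usually found within 0.4 kcal/mol of the gap in the gas phase; a barrier by itself moves by 1.1 kcal/mol in the median, at least twice as far as a gap (0.2 kcal/mol); how true the continuum model is lies outside these numbers.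

With 0.8 kcal/mol, the move of this pair's gap lies beyond the allowance of 0.4 kcal/mol; the pair's order, called in the gas phase, comes too close to call in the conductor-like model of toluene.

How often such an estimate holds was counted on some computed cases of the class; for further cases it may hold less often.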